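Question: in the step `N[NH:3][C:9](=[O:7])[C:6]1=[CH:4]C1>>N[NH:3][CH:4]1C[C:6]1=[C:9]=[O:7]`, which bonds have to be made and broken, and where does its barrier stand among the steps of its class?

N3-C4 has to be made and N3-C9 has to be broken. By its class are meant the steps of two public data sets, computed anew, that share its pattern of bonds formed, broken and changed in order between the same elements.

The reactant `N[NH:3][C:9](=[O:7])[C:6]1=[CH:4]C1` is the hydrazide of a cyclopropene carboxylic acid. Its three-membered ring holds C6, C4 and one methylene carbon, and the ring's double bond joins C6 and C4. C4 carries one hydrogen. C6 carries no hydrogen; its substituent is the carbonyl carbon C9. C9 bears the double-bonded oxygen O7 and the nitrogen N3, and N3 carries one hydrogen and a terminal amino group. The methylene carbon of the ring and the terminal amino group stand outside the bonds that change. The nitrogen-nitrogen bond stays intact, and the whole hydrazinyl unit is bonded to C9 in the reactant and to C4 in the product. One molecule stands on each side of the arrow, and no atom is added or lost.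

C6-C4 drops to a single bond, and C9-C6 rises to a double bond. C9-O7 is drawn as a double bond on both sides. At the saddle point four of the five labelled atoms form a ring, and C9-O7, which changes only in its computed order, lies outside it.

The product `N[NH:3][CH:4]1C[C:6]1=[C:9]=[O:7]` is a ketene built on a cyclopropane ring. C4 now bears N3 beside its hydrogen, and C9 is left with its double bonds to C6 and O7.

The geometries come from B3LYP-D3(BJ)/def2-SVP; the barriers, electronic energies in the gas phase, count from the minimum at the reactant end of the path.

67.0 kcal/mol at B3LYP/def2-SVP, 65.9 kcal/mol at B3LYP-D3(BJ)/def2-SVP: this step's barrier moves by -1.1 kcal/mol between the two.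

Over 181 steps of the class, computed alike, that change has a median of -0.4 kcal/mol; its middle eight tenths run from -1.1 kcal/mol to +0.1 kcal/mol: this step lies at the lower edge of that span.

A small median move, -0.4 kcal/mol: what counts on a next step of this class computed alike is the allowance, 0.7 kcal/mol around the barrier at B3LYP/def2-SVP with the median added: it held in eight of ten or more of these steps.

On this step itself 67.0 kcal/mol with the median added gives 66.6 kcal/mol, 0.7 kcal/mol from the 65.9 kcal/mol at B3LYP-D3(BJ)/def2-SVP: within that allowance; taken as it is, the barrier at B3LYP/def2-SVP misses that at B3LYP-D3(BJ)/def2-SVP by 1.1 kcal/mol; this step is itself among the 181 steps counted.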